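Two carbonyl groups flank one methylene carbon in the reaction as drawn, `C=[N:7][C:5](=O)C[C:2](N)=[O:1]>>C=[N:7][C:2]1(N)C[C:5](=O)[O:1]1`. A class means here the same pattern of bonds that form, break or change their order, between the same elements; its members are steps of two public data sets, computed anew.

C2 is the carbon of an amide group: it holds the double bond to O1, an unsubstituted amino group and the methylene carbon between the two carbonyl groups. C5 is the other carbonyl carbon: it holds its own carbonyl oxygen, that same methylene carbon and the nitrogen N7. N7 is an imine nitrogen with no hydrogen on it: it has a single bond to C5 and a double bond to a terminal methylene group. The reactant `C=[N:7][C:5](=O)C[C:2](N)=[O:1]` is an open chain with no ring anywhere in it, and the imine unit hangs on that chain by the one bond C5-N7.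

Four bonds are involved in this step. C5-N7 breaks, which takes the imine nitrogen off C5. C2-N7 forms, which puts that same nitrogen on the amide carbon. C5-O1 forms, which joins the amide oxygen to the other carbonyl carbon. C2-O1 drops to a single bond. At the saddle point the reacting atoms C2, O1, C5 and N7 form a ring of four atoms. The amino group, the carbonyl oxygen on C5 and the double bond of the imine unit are not among the bonds that change.

The product `C=[N:7][C:2]1(N)C[C:5](=O)[O:1]1` has a new ring of four atoms, made up of C2, O1, C5 and the methylene carbon. C2 now bears the ring oxygen O1, the amino group and the imine nitrogen N7, and C5 bears O1 and its carbonyl oxygen.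

Both barriers are electronic energies in the gas phase, counted from the minimum at the reactant end of the path, on geometries from B3LYP-D3(BJ)/def2-SVP. At B3LYP/def2-SVP this step's barrier is 75.7 kcal/mol, at B3LYP-D3(BJ)/def2-SVP 75.4 kcal/mol: a move by -0.3 kcal/mol. For that change the class's median is -0.3 kcal/mol over 96 steps computed alike; eight of ten lie between -1.0 kcal/mol and +0.2 kcal/mol; this step lies inside that span. Between B3LYP/def2-SVP and B3LYP-D3(BJ)/def2-SVP the class's median move is small, -0.3 kcal/mol: on a next step of this class computed alike it is the allowance that counts: 0.7 kcal/mol around the barrier at B3LYP/def2-SVP with the median added, as in eight of ten or more of these steps. For this step too the sum came within the allowance: 75.4 kcal/mol, 0.0 kcal/mol from its barrier at B3LYP-D3(BJ)/def2-SVP; without the median added the miss is 0.3 kcal/mol; this step is itself among the 96 steps counted.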